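`CC(=O)N(C)[C:4]1=[C:3](C)[CH2:5][O:6][C:7](=O)[CH2:9]1`

Take a look at this ring with me. Count it: six atoms. C7 is a carbonyl carbon, bonded to the ring oxygen O6 and to the methylene carbon C9. On its other side O6 is joined to a second methylene carbon, C5. C9 is attached to C4, which carries an amide nitrogen bearing a methyl and an acetyl group. C5 is attached to C3, which carries a methyl group, and C3 and C4 share the ring's double bond.

Here is the step as drawn: `CC(=O)N(C)[C:4]1=[C:3](C)[CH2:5][O:6][C:7](=O)[CH2:9]1>>CC(=O)N(C)[C:4]([C:3](C)=[CH2:5])=[CH2:9].O=[C:7]=[O:6]`.

As drawn, from left to right, this step is a retro-hetero-Diels-Alder loss of carbon dioxide from a 3,6-dihydro-2-pyranone to a diene.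

What has to change? Two bonds break: C9-C7 and C5-O6. C9-C4 rises to a double bond, and so does C3-C5. C4-C3 drops to a single bond, and O6-C7 gains double-bond character.

Now, how high is the saddle point on this path? And when you quote one number for it, which kind of energy do you mean, which level, which medium? Let us fix a starting convention: what follows is electronic energy at ωB97M-V/def2-TZVP on geometries from B3LYP-D3(BJ)/def2-SVP in the gas phase, with each barrier counted from the reactant at its lowest located minimum, wherever nothing else is named. On that footing the step has a 41.5 kcal/mol barrier in electronic energy above the reactant at its lowest located minimum at ωB97M-V/def2-TZVP//B3LYP-D3(BJ)/def2-SVP in the gas phase.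

What happens when you leave the bare electronic energy? Zero-point energy is the vibrational energy a molecule keeps even in its lowest vibrational state. Counting it in, the step has a 40.2 kcal/mol barrier in electronic energy with zero-point energy above the reactant at its lowest located minimum at ωB97M-V/def2-TZVP//B3LYP-D3(BJ)/def2-SVP in the gas phase.

Next comes enthalpy, where the step has a 39.7 kcal/mol barrier in enthalpy above the reactant at its lowest located minimum at ωB97M-V/def2-TZVP//B3LYP-D3(BJ)/def2-SVP in the gas phase.

And free energy? Here you find a 41.8 kcal/mol barrier in free energy (harmonic, 1 atm) above the reactant at its lowest located minimum at ωB97M-V/def2-TZVP//B3LYP-D3(BJ)/def2-SVP in the gas phase.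

Treat the low modes differently and the step has a 41.1 kcal/mol barrier in free energy (low modes after Grimme, 1 atm) above the reactant at its lowest located minimum at ωB97M-V/def2-TZVP//B3LYP-D3(BJ)/def2-SVP in the gas phase. What about the standard state? Change it and you get a 41.8 kcal/mol barrier in free energy (harmonic, 1 M) above the reactant at its lowest located minimum at ωB97M-V/def2-TZVP//B3LYP-D3(BJ)/def2-SVP in the gas phase.

Now keep the structures and change the method. With the saddle point and the minima on both sides kept as optimised at B3LYP-D3(BJ)/def2-SVP, the barrier in electronic energy above the reactant at its lowest located minimum in the gas phase comes to 36.2 kcal/mol at B3LYP-D3(BJ)/def2-SVP, 35.0 kcal/mol at B3LYP-D3(BJ)/6-31G(d), 41.4 kcal/mol at M06-2X/6-311+G(d,p), 43.8 kcal/mol at M06-2X/6-31G(d) and 41.5 kcal/mol at ωB97M-V/def2-TZVP.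

What does a surrounding continuum do? In the calculation, the barrier, counted from the reactant at its lowest located minimum, falls by 3.1 kcal/mol on the way from the gas phase into a conductor-like polarizable continuum model of acetonitrile, at B3LYP-D3(BJ)/def2-SVP, in electronic energy.

Where does the step lead?

The path has a reaction energy of 0.8 kcal/mol in electronic energy between the minima at the two ends of the path at B3LYP-D3(BJ)/def2-SVP in the gas phase.

It also has a reaction energy of 1.2 kcal/mol in electronic energy between the minima at the two ends of the path at ωB97M-V/def2-TZVP//B3LYP-D3(BJ)/def2-SVP in the gas phase.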